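`O=[C:1]1[CH2:8][CH:5]=[CH:2][C@@H:6](C(F)(F)F)[O:9]1>>O=[C:1]=[O:9].FC(F)(F)/[CH:6]=[CH:2]\[CH:5]=[CH2:8]`

`O=[C:1]1[CH2:8][CH:5]=[CH:2][C@H:6](C2CCCC2)[O:9]1>>O=[C:1]=[O:9].C1CCC(/[CH:6]=[CH:2]\[CH:5]=[CH2:8])C1`

The two reactions drawn here belong to one class: read from left to right, each is a retro-hetero-Diels-Alder loss of carbon dioxide from a 3,6-dihydro-2-pyranone to a diene.

One group separates the two starting materials: the trifluoromethyl member carries a trifluoromethyl group on C6, and the cyclopentyl member carries a cyclopentyl ring at that same carbon. Each starting material is a cyclic ester with six atoms in its ring and one carbon-carbon double bond in that ring. Going round the ring from the carbonyl carbon C1, you meet the methylene carbon C8, the alkene carbons C5 and C2, then C6, which holds one hydrogen and the varied group, and finally the ring oxygen O9, which closes back onto C1.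

Both reactions open the ring at two places: C8-C1 breaks and C6-O9 breaks. C1 departs with O9 and the carbonyl oxygen, and O9-C1 rises to a double bond. In the four-carbon chain that stays, C8-C5 rises to a double bond, C2-C6 rises to a double bond, and C5-C2 drops to a single bond. The varied group sits directly on a reacting atom: C6 is one end of the breaking C6-O9 bond. The products are carbon dioxide, the same in both reactions, and a diene running from C8 to C6, with the varied group on its C6 end.

Electronic energy and the gas phase hold for every barrier here; which barrier is the lower is said only for gaps over 1.0 kcal/mol; the energies at both levels rest on the geometries optimised at B3LYP-D3(BJ)/def2-SVP; for either member a barrier is the height above the reactant at its lowest located minimum.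

The trifluoromethyl member's barrier stands at 49.4 kcal/mol and the cyclopentyl member's at 43.4 kcal/mol at B3LYP-D3(BJ)/def2-SVP: the cyclopentyl member has the lower one, by 6.0 kcal/mol.

The trifluoromethyl member comes to a barrier of 47.3 kcal/mol at B3LYP-D3(BJ)/def2-TZVP, the cyclopentyl member to one of 39.8 kcal/mol: the two lie 7.5 kcal/mol apart, and the cyclopentyl member has the lower barrier.

Set against B3LYP-D3(BJ)/def2-SVP, B3LYP-D3(BJ)/def2-TZVP moves the trifluoromethyl member's barrier by -2.1 kcal/mol and the cyclopentyl member's by -3.6 kcal/mol; the gap, the cyclopentyl member's barrier less the trifluoromethyl member's, goes from -6.0 kcal/mol to -7.5 kcal/mol: a move of 1.5 kcal/mol.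

Over 387 counted pairs, made of 306 reactions of this class, the same change of level moves a barrier by 3.0 kcal/mol in the median and a pair's gap by 0.4 kcal/mol, sizes without sign; eight of ten gaps move by 0.8 kcal/mol or less; counted over the 267 pairs whose gap is called at B3LYP-D3(BJ)/def2-SVP: the same order at B3LYP-D3(BJ)/def2-TZVP in 244, the other order in none, too close to call in 23; this pair is one of those counted.

Where a further pair of the class comes in, the gap at B3LYP-D3(BJ)/def2-TZVP is estimated as the gap at B3LYP-D3(BJ)/def2-SVP, plus or minus 0.8 kcal/mol in eight cases of ten; the barriers themselves move at least twice as far: 3.0 kcal/mol in the median against 0.4 kcal/mol; these numbers are on the change of level alone, not on how true either level is.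

The gap of this pair moves by 1.5 kcal/mol, which lies beyond the 0.8 kcal/mol of eight in ten; and the order stands: the lower barrier is the cyclopentyl member's at B3LYP-D3(BJ)/def2-SVP and at B3LYP-D3(BJ)/def2-TZVP.

How often such an estimate holds was counted on some computed cases of the class; for further cases it may hold less often.

On the same geometries the more reliable ωB97M-V/def2-TZVP gives barriers of 57.4 kcal/mol for the trifluoromethyl member and 49.7 kcal/mol for the cyclopentyl member.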